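`Br/[CH:6]=[CH:3]/[CH:5]=[CH2:4].Fc1ccc(C[CH:8]=[O:9])cc1`

Look at what hangs on the reacting atoms. Bromine sits on C6, one end of the four-carbon chain, and the other end, C4, is a bare methylene end. C8 is the aldehyde carbon, double-bonded to O9. Next to C8 stands one saturated carbon, and that carbon carries the fluorophenyl ring. The step as drawn is `Br/[CH:6]=[CH:3]/[CH:5]=[CH2:4].Fc1ccc(C[CH:8]=[O:9])cc1>>Fc1ccc(C[C@@H:8]2[CH2:4][CH:5]=[CH:3][C@H:6](Br)[O:9]2)cc1`. C4-C8 and C6-O9 are the new bonds. C8-O9 drops to a single bond, C4-C5 and C3-C6 drop to single bonds, and C5-C3 rises to a double bond. At the transition state the reacting atoms form a ring of six atoms, in the endo arrangement.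

As drawn, from left to right, this step is a hetero-Diels-Alder reaction of a diene with a heterodienophile.

The forecaster reasoned that a plain aldehyde would be a poor partner for a diene. It expected little help or harm from the fluorophenyl group because one saturated carbon would insulate it from the carbonyl. The forecaster expected the carbonyl to pay a high price for bending into the cyclic shape, so the barrier should exceed that of an all-carbon pair.

Now for the barrier. Energies are given in electronic energy at ωB97M-V/def2-TZVP//B3LYP-D3(BJ)/def2-SVP in the gas phase and a barrier is counted from the separated molecules, unless something else is named. The calculation puts the step at a 22.8 kcal/mol barrier in electronic energy above the separated molecules at ωB97M-V/def2-TZVP//B3LYP-D3(BJ)/def2-SVP in the gas phase. The blind forecast of 28.0 kcal/mol for the barrier in electronic energy above the separated molecules at ωB97M-V/def2-TZVP//B3LYP-D3(BJ)/def2-SVP in the gas phase came out 5.2 kcal/mol too high.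

That figure is one of several for the same saddle point. Zero-point energy is the energy of vibration that a molecule keeps even when cooled to absolute zero. With that term included, the step has a 25.1 kcal/mol barrier in electronic energy with zero-point energy above the separated molecules at ωB97M-V/def2-TZVP//B3LYP-D3(BJ)/def2-SVP in the gas phase. Enthalpy brings a 23.9 kcal/mol barrier in enthalpy above the separated molecules at ωB97M-V/def2-TZVP//B3LYP-D3(BJ)/def2-SVP in the gas phase. Free energy brings a 39.8 kcal/mol barrier in free energy (harmonic, 1 atm) above the separated molecules at ωB97M-V/def2-TZVP//B3LYP-D3(BJ)/def2-SVP in the gas phase. With the low modes handled separately, the figure is a 40.2 kcal/mol barrier in free energy (low modes after Grimme, 1 atm) above the separated molecules at ωB97M-V/def2-TZVP//B3LYP-D3(BJ)/def2-SVP in the gas phase. A change of standard state leaves us with a 37.9 kcal/mol barrier in free energy (harmonic, 1 M) above the separated molecules at ωB97M-V/def2-TZVP//B3LYP-D3(BJ)/def2-SVP in the gas phase. The same change with the low-mode treatment gives a 38.3 kcal/mol barrier in free energy (low modes after Grimme, 1 M) above the separated molecules at ωB97M-V/def2-TZVP//B3LYP-D3(BJ)/def2-SVP in the gas phase.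

So far every count began at the separated molecules. There is also a second place to count from. From that start the step shows a 26.9 kcal/mol barrier in electronic energy above the complex of the two partners at ωB97M-V/def2-TZVP//B3LYP-D3(BJ)/def2-SVP in the gas phase. The same start in free energy shows a 32.4 kcal/mol barrier in free energy (harmonic, 1 M) above the complex of the two partners at ωB97M-V/def2-TZVP//B3LYP-D3(BJ)/def2-SVP in the gas phase.

That leaves where the step ends up. The step has a reaction energy that comes to -23.5 kcal/mol in electronic energy between the minima at the two ends of the path at ωB97M-V/def2-TZVP//B3LYP-D3(BJ)/def2-SVP in the gas phase. The geometry method gives a reaction energy that comes to -23.5 kcal/mol in electronic energy between the minima at the two ends of the path at B3LYP-D3(BJ)/def2-SVP in the gas phase. Another count has a reaction energy that comes to -31.7 kcal/mol in electronic energy between the separate, relaxed molecules of the two sides at ωB97M-V/def2-TZVP//B3LYP-D3(BJ)/def2-SVP in the gas phase.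

The forecaster reasoned that the new carbon-oxygen single bond would be strong. It expected the ring and the lost diene conjugation to give some of that back, so the step should still end downhill.

The blind forecast of -20.0 kcal/mol for the reaction energy in electronic energy between the separate, relaxed molecules of the two sides at ωB97M-V/def2-TZVP//B3LYP-D3(BJ)/def2-SVP in the gas phase came out 11.7 kcal/mol too high.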